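Can you walk me through this step, atom by atom?

Gladly, and we begin with the drawing itself: `C[CH2:1][OH:9].C[C:2](C(F)F)=[O:8]>>C[CH:1]=[O:9].C[C@H:2](C(F)F)[OH:8]`. On the left stand two molecules. C1 carries a methyl group, the hydroxyl oxygen O9 with its hydrogen H9, and H1 among its own hydrogens. C2 is a carbonyl carbon, double bonded to O8, and it carries a methyl group and a difluoromethyl group. On the right, C1 is double bonded to O9 and has given up H1, while C2 holds the former H1 and O8, and O8 holds the former H9. C2 now bears four different groups: the methyl group, the difluoromethyl group, the former H1 and O8.

The step drawn here, read from left to right, is an uncatalysed transfer of two hydrogens from an alcohol to a carbonyl group.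

Now list what has to change, straight from the drawing. Two bonds form, H1-C2 and H9-O8. Two bonds break, H1-C1 and O9-H9. C1-O9 rises to a double bond, and C2-O8 drops to a single bond. As drawn, H1 moves from C1 to C2 and H9 moves from O9 to O8 in the same step.

For the numbers that come, energies are given in electronic energy at B3LYP-D3(BJ)/def2-SVP in the gas phase and a barrier is counted from the complex of the two partners, unless something else is named. For the bonds, by bond order is meant the Wiberg bond order in the IAO basis. The path has a single stage.

We follow that path from the left of the drawing toward the right, and the first thing to locate is the saddle point. Where does the transition state lie? The transition state is reached at 50% of the stretch of the path in which the bonds change. Stay with H1 and H9 there, and read each hydrogen against its two neighbours, H1 against C1 and C2, H9 against O9 and O8: at 50% of the stretch of the path in which the bonds change, the electronic energy at B3LYP-D3(BJ)/def2-SVP in the gas phase is 29.8 kcal/mol above the complex of the two partners, with H1-C2 at 1.33 Å (bond order 0.46), H9-O8 at 1.22 Å (0.41), H1-C1 at 1.34 Å (0.46), O9-H9 at 1.17 Å (0.46).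

How high is that climb? The calculation gives a barrier that comes to 29.8 kcal/mol in electronic energy above the complex of the two partners at B3LYP-D3(BJ)/def2-SVP in the gas phase. Beside it stands a barrier that comes to 34.0 kcal/mol in electronic energy above the complex of the two partners at ωB97M-V/def2-TZVP//B3LYP-D3(BJ)/def2-SVP in the gas phase.

How far have the four bonds moved in bond order at the transition state? At the transition state the four forming and breaking bonds stand, on average, at 49% of their change in bond order; under 40% counts as early and over 60% as late, so it is central; the per cent of the stretch measures something else, the place on the way.

Then turn to C2 and O8 on the stretch toward the right of the drawing, and read H1-C2 and H9-O8 there: at 94% of the stretch of the path in which the bonds change, the electronic energy at B3LYP-D3(BJ)/def2-SVP in the gas phase is 12.5 kcal/mol above the complex of the two partners, with H1-C2 at 1.10 Å (bond order 0.84), H9-O8 at 0.98 Å (0.76), H1-C1 at 1.76 Å (0.08), O9-H9 at 1.64 Å (0.11).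

The path goes on beyond the point at 94% of that stretch: the energy there is still 14.7 kcal/mol above the minimum at the product end of the path. The step carries a -2.2 kcal/mol reaction energy in electronic energy between the minima at the two ends of the path at B3LYP-D3(BJ)/def2-SVP in the gas phase.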